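`N#CCC[C@:3]1([Cl:7])[N:2]=[N:4]1`

What happens to the atoms of this molecule in this step, and how do I put a figure on the change between its two sides?

Start with C3, the one carbon of the ring: it carries the chlorine Cl7 and a chain of two methylene groups that ends in a cyano group, while its ring partners N2 and N4 carry no group at all: `N#CCC[C@:3]1([Cl:7])[N:2]=[N:4]1>>N#CCC[C:3][Cl:7].[N:2]#[N:4]`.

The step drawn here, read from left to right, is a loss of dinitrogen from a diazirine to a carbene.

On the left stands one molecule, a three-membered ring of C3, N2 and N4 with a double bond drawn between the two nitrogens. On the right stand two molecules. One is dinitrogen, made of N2 and N4 alone. The other is the carbene, an open chain with C3 as its end carbon, drawn without charge. Two bonds break, C3-N2 and C3-N4, and the ring is gone with them. No bond joins atoms that were apart on the left. N2-N4, drawn double in the ring, rises to a triple bond.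

Each reaction energy is the difference between the separate, relaxed molecules of the two sides: what the product side has, less what the reactant side has; in this class one molecule becomes two; energies, geometries and harmonic frequencies alike come from B3LYP-D3(BJ)/def2-SVP, gas phase; free energies are for ideal gases at 298.15 K, each species at 1 atm. A correction of -14.5 kcal/mol leads from this step's reaction energy of 14.2 kcal/mol in electronic energy to -0.3 kcal/mol in free energy. One molecule ends as two, so vibration has turned into free motion: the entropy term alone comes to -11.6 kcal/mol; zero-point energy and thermal enthalpy make up the other -2.9 kcal/mol of the correction. For the 8,144 computed steps of whatever class in which one molecule becomes two, the largest with 24 non-hydrogen atoms, the median of the corrections is -15.1 kcal/mol and four in five fall between -17.1 kcal/mol and -13.3 kcal/mol; where no class is known, take 15.1 kcal/mol off the electronic reaction energy and keep a margin of 2.0 kcal/mol. That margin comes from the steps counted, most of which lose a small molecule, and does not hold for every class: many steps that split a molecule take off about 18 kcal/mol. In this one class 107 steps are counted: median correction -14.3 kcal/mol, four fifths of them between -14.8 kcal/mol and -12.9 kcal/mol; this step's own correction lies inside that range. Knowing the class sharpens the estimate: take 14.3 kcal/mol off the electronic reaction energy of a further step to reach the one in free energy, margin 1.4 kcal/mol (how far that range reaches from its median); both margins are on the correction between the two kinds of energy, neither on the level's own error. This step by the coarser rule: -0.9 kcal/mol, against -0.3 kcal/mol from the calculation, a gap of 0.6 kcal/mol, inside that rule's margin of 2.0 kcal/mol. Worked with the class's median, 14.2 kcal/mol less 14.3 kcal/mol comes to -0.1 kcal/mol, 0.2 kcal/mol from the computed -0.3 kcal/mol, inside the class's margin of 1.4 kcal/mol; the nearer estimate is the class's. This step's electronic reaction energy is better taken from ωB97M-V/def2-TZVP, which on the same geometries gives +8.4 kcal/mol.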